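`CC[C@@:1]1(c2ccc(F)cc2)[CH2:9][C:2](=O)[O:7]1`

An ethyl group and a para-fluorophenyl group sit on C1 of the reactant, and the same carbon is bonded to the ring oxygen O7 and to the methylene carbon C9. C1 therefore carries four different groups and is a stereocentre. The other neighbour of O7 is C2, the carbonyl carbon, whose second oxygen stands outside the ring. C2 is also bonded to C9, which bears two hydrogens besides its two ring bonds. The reactant is thus a lactone with a four-membered ring of one oxygen and three carbons. The fluorine sits on the aryl ring opposite the point of attachment, and neither the aryl ring nor the ethyl group has a bond among those that change.

The reaction as drawn is `CC[C@@:1]1(c2ccc(F)cc2)[CH2:9][C:2](=O)[O:7]1>>CC[C:1](c1ccc(F)cc1)=[O:7].O=[C:2]=[CH2:9]`. The step drawn here, read from left to right, is a [2+2] cycloreversion of a beta-lactone to a ketene and a carbonyl compound. The ketone `CC[C:1](=[O:7])c1ccc(F)cc1` keeps the ethyl group and the aryl group on C1, and the ketene `[CH2:9]=[C:2]=O` holds C2 and C9. Two bonds break, C9-C1 and O7-C2. C9-C2 rises to a double bond, and C1-O7 rises to a double bond. These are the four bonds of the ring, so every ring bond changes.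

The forecaster reasoned that the two breaking bonds were not equivalent. It expected C9-C1 to go first. Stretching that bond should push electron density toward the carbonyl side, where C9, C2 and the exocyclic oxygen would form an enolate-like unit. C1 would be left electron poor, and the lone pairs of O7 could push into it. The aryl and ethyl groups should add further support to that centre. O7-C2 should give way easily once C9-C1 was largely broken. The forecaster concluded that the second cleavage would trail the first by a wide margin. It reasoned that the path would run in two stages through a single transition state. That transition state should sit roughly midway, with the first bond stretched and the second still close to its starting state. The barrier would be set by the rupture of C9-C1, and the forecaster reasoned that breaking a carbon-carbon single bond would be costly. The ketene should also be high in energy, which would add to that cost.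

These expectations can now be set against the path, followed from the lactone onward. Energies are given in electronic energy at B3LYP-D3(BJ)/def2-SVP in the gas phase, unless something else is named, and a barrier is counted from the minimum at the reactant end of the path. By bond order is meant the Wiberg bond order in the IAO basis, by charge the IAO charge.

On the climb the two ring bonds that break are the ones to watch, each by its length and its bond order. At 24% of the stretch of the path in which the bonds change the electronic energy at B3LYP-D3(BJ)/def2-SVP in the gas phase is 33.4 kcal/mol above the minimum at the reactant end of the path, with C9-C1 at 1.96 Å (bond order 0.76), O7-C2 at 1.42 Å (0.91). Where does the highest point stand in this stretch? The transition state lies at 58% of the stretch of the path in which the bonds change. As to its place, the blind forecast that the transition state would be central holds: judged by how far the bond changes have come, the transition state is central.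

How high is that point above the lactone? The calculation gives a barrier in electronic energy above the minimum at the reactant end of the path at B3LYP-D3(BJ)/def2-SVP in the gas phase that comes to 47.5 kcal/mol. Beside it stands a barrier in electronic energy above the minimum at the reactant end of the path at ωB97M-V/def2-TZVP//B3LYP-D3(BJ)/def2-SVP in the gas phase that comes to 54.3 kcal/mol. On the height of the climb, the blind forecast of 46.0 kcal/mol for the barrier in electronic energy above the minimum at the reactant end of the path at B3LYP-D3(BJ)/def2-SVP in the gas phase was 1.5 kcal/mol too low, which counts as a hit.

Do the two breaking bonds change together or one after the other? C9-C1 reaches half of its change at 45% of the stretch of the path in which the bonds change, and O7-C2 reaches half of its change at 64% of that stretch. At the saddle point itself the two can be compared directly: C9-C1 is further along than O7-C2 at the transition state. The blind forecast that C9-C1 would change before O7-C2 along the path has the numbers leaning in its favour: they put C9-C1 ahead, though not by enough on every measure for a firm call. For the shape of the whole event, the forecast that the path would run in two stages does not hold: the path runs in one stage.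

What remains is the far side of the path, where the same two bonds are read again. At 98% of the stretch of the path in which the bonds change the electronic energy at B3LYP-D3(BJ)/def2-SVP in the gas phase is 33.6 kcal/mol above the minimum at the reactant end of the path, with C9-C1 at 2.76 Å (bond order 0.02), O7-C2 at 2.17 Å (0.10). The point at 98% of that stretch is not the path's end: its energy stands 12.9 kcal/mol above the minimum at the product end of the path. The step comes with a reaction energy of 20.7 kcal/mol in electronic energy between the minima at the two ends of the path at B3LYP-D3(BJ)/def2-SVP in the gas phase.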